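Groups at the reacting atoms, read straight off the drawing: `COc1cccc([C@@H:5]2[CH:7]=[CH:2][CH2:3][S@:1](=O)[O:9]2)c1>>COc1cccc(/[CH:5]=[CH:7]\[CH:2]=[CH2:3])c1.O=[S:1]=[O:9]`. The step drawn here, read from left to right, is a retro-hetero-Diels-Alder loss of sulfur dioxide from a sultine to a diene.

The sultine is a six-membered ring; going round it, the atoms run C5, C7, C2, C3, S1, O9 and back to C5. C5 bears one hydrogen and a meta-methoxyphenyl group, and its two ring neighbours are the oxygen O9 and the alkene carbon C7. The methoxy group stands on the arene, meta to the carbon that carries C5, and none of its bonds change. C7 and C2 each bear one hydrogen and share the one carbon-carbon double bond of the ring. C3 is a methylene between C2 and the sulfur. S1 is bonded to C3 and O9 and also carries an unlabelled, doubly bonded oxygen. Both C5 and S1 are drawn as stereocentres.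

Two bonds break: C3-S1 and C5-O9. These are the two links between the sulfur unit and the carbon chain, so the ring opens into two molecules. C2-C7 drops to a single bond, while C3-C2, C7-C5 and O9-S1 each rise to a double bond. The carbon chain is now an open diene: C3 is a terminal methylene, and C5 bears the aryl group and one hydrogen, with the aryl group and C2 cis across C7-C5. S1 now bears two doubly bonded oxygens, O9 and the unlabelled one, as sulfur dioxide.

Geometries from B3LYP-D3(BJ)/def2-SVP; on them electronic energies in the gas phase, barriers from the reactant at its lowest located minimum. The transition state computed for this step is the exo one. 18.7 kcal/mol at B3LYP-D3(BJ)/def2-SVP, 25.6 kcal/mol at ωB97M-V/def2-TZVP: this step's barrier moves by +6.9 kcal/mol between the two. Among the 82 steps of its class computed alike the median move is +5.3 kcal/mol; between +3.5 kcal/mol and +8.0 kcal/mol lie eight of ten: this step lies inside that span. A next step of this class computed alike: its barrier at B3LYP-D3(BJ)/def2-SVP plus the class's median, give or take 2.7 kcal/mol, is what to expect at ωB97M-V/def2-TZVP: it held in eight of ten or more of these steps. For this step the sum is 24.0 kcal/mol and the barrier at ωB97M-V/def2-TZVP 25.6 kcal/mol: 1.6 kcal/mol apart, within the allowance; taken as it is, the barrier at B3LYP-D3(BJ)/def2-SVP misses that at ωB97M-V/def2-TZVP by 6.9 kcal/mol; this step is one of the 82 steps counted.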